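Faced with `CCC[C:7]#[C:5][CH2:2][O:3][C:6](C)=[CH2:4]>>CCC[C:7]([CH2:4][C:6](C)=[O:3])=[C:5]=[CH2:2]`, the forecaster thought of a single shift in which C2 would let go of O3 while C4 would close onto the far alkyne carbon C7.

The step drawn here, read from left to right, is a propargyl Claisen-type [3,3]-sigmatropic rearrangement to an allene.

What can be read off the drawing before any number is asked for? On the left, O3 links the methylene carbon C2 to C6, and C6 carries a methyl group and a double bond to the methylene end C4. C2 stands on the alkyne carbon C5, and the other alkyne carbon, C7, carries a propyl chain. On the right, C6 has become a ketone carbon, and C7 stands in an allene with C5 and C2. So C4-C7 forms and O3-C2 breaks. C6-O3 rises to a double bond, C4-C6 drops to a single bond, C2-C5 rises to a double bond, and C5-C7 drops from a triple to a double bond.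

What, then, would set the height of this step? The forecaster reasoned that the propyl group on C7 would get in the way at the carbon receiving the new bond. It also reasoned that the alkyne geometry would force C4 to approach C7 roughly perpendicular to the triple bond. That approach should be less comfortable than the approach to an allyl end. Both effects should push the barrier slightly above that of the simplest allyl vinyl ether shift.

And the two bonds at the saddle point? The forecaster reasoned that the breaking of the weak carbon-oxygen single bond should run a bit ahead of the making of the strong carbon-carbon bond. It guessed its two distances on that footing. The forecaster concluded that each bond should stand near the midpoint of its change, and that the transition state should be central.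

Each of these claims can be put to the test, once the terms are fixed: what follows is electronic energy at ωB97M-V/def2-TZVP on geometries from B3LYP-D3(BJ)/def2-SVP in the gas phase, with each barrier counted from the minimum at the reactant end of the path, wherever nothing else is named. How high is the climb? The calculation finds a 29.4 kcal/mol barrier at ωB97M-V/def2-TZVP//B3LYP-D3(BJ)/def2-SVP in the gas phase, in electronic energy, above the minimum at the reactant end of the path. The blind forecast of 31.0 kcal/mol for the barrier in electronic energy above the minimum at the reactant end of the path at ωB97M-V/def2-TZVP//B3LYP-D3(BJ)/def2-SVP in the gas phase was 1.6 kcal/mol too high, which counts as a hit. The balance of the whole step comes to a -23.3 kcal/mol reaction energy at ωB97M-V/def2-TZVP//B3LYP-D3(BJ)/def2-SVP in the gas phase, in electronic energy, between the minima at the two ends of the path.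

Now the distances, beginning with the bond that is lost. How far has it stretched at the saddle point? The drawn ether link starts with O3-C2 measuring 1.42 Å at the reactant end of the path, and the optimised structure has O3-C2 measuring 1.80 Å at the transition state. The forecast of 1.95 Å for O3-C2 was 0.15 Å too long, which counts as a hit. What of the new bond? Its end point is C4-C7 measuring 1.52 Å at the product end of the path, and the saddle point holds C4-C7 measuring 2.19 Å at the transition state. The forecast of 2.25 Å for C4-C7 was 0.06 Å too long, which counts as a hit.

Distances need a second measure beside them, and its terms come here: by bond order is meant the Wiberg bond order in the IAO basis, by charge the IAO charge, at B3LYP-D3(BJ)/def2-SVP. Has charge moved on the atoms of the breaking bond? Oxygen carries a charge of -0.34 e on O3 at the reactant end of the path and a charge of -0.41 e on O3 at the transition state. Its partner carries a charge of -0.05 e on C2 at the reactant end of the path and a charge of -0.12 e on C2 at the transition state.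

What do the electrons say about the two main bonds? The saddle point has a bond order of 0.34 for C4-C7 and a bond order of 0.51 for O3-C2. Around them in the ring stand a bond order of 1.33 for C6-O3 and a bond order of 1.37 for C2-C5, next to a bond order of 1.48 for C4-C6 and a bond order of 2.36 for C5-C7. How far has each of the two main bonds come? C4-C7 stands at 34% of its change in bond order, and O3-C2 stands at 45% of its change in bond order. On average the two forming and breaking bonds stand at 40% of their change in bond order. How many stages does the path have? Along the path the bonds change in one stage. As for where the saddle point sits, the blind forecast that the transition state would be central does not hold: this is an early transition state.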